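A: Start at the reactant end, with every bond as drawn in `[CH3:3][C:2]1=[C:5]([N-:8][N+:6]#[C:4]C#N)CCC1`. The ring has five atoms, and its double bond joins C2 and C5. C2 carries the methyl group, which is C3 with its hydrogen H3. C5 carries the chain of N8, N6 and C4, with the negative charge drawn on N8 and the positive charge on N6. C4 bears the cyano group.

B: And the whole step as drawn?

A: Drawn out with its labels, the step is `N#C[C:4]#[N+:6][N-:8][C:5]1=[C:2]([CH3:3])CCC1>>N#C/[CH:4]=[N:6]/[N:8]=[C:5]1/CCC[C:2]1=[CH2:3]`.

B: What kind of step is that?

A: The step drawn here, read from left to right, is a [1,6] shift of hydrogen from a methyl group, cis to the dipole on the far carbon of the vinyl group, to the nitrile carbon of an N-vinyl nitrile imine, giving an azine. This shift is one of two rival steps of this nitrile imine, and this calculation does not show it to beat the other, ring closure to a 4H-pyrazole.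

B: Read the bonds off the drawing, then.

A: H3-C3 breaks and H3-C4 forms. C3-C2 rises to a double bond, C5-N8 rises to a double bond, and C2-C5 drops to a single bond. N6-C4 is drawn triple on the left and double on the right. Counted along the chain, C3, C2, C5, N8, N6 and C4 make six atoms, so H3 travels from one end of that chain to the other. The ring of five atoms stays whole.

B: On the right, then, the formal charges on N8 and N6 are gone, and C3 is a methylene end on C2.

A: For the path, the setting, unless another is named: electronic energy, B3LYP-D3(BJ)/def2-SVP, the gas phase, with a barrier measured from the minimum at the reactant end of the path. The bond orders are of Wiberg's kind, in the IAO basis.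

B: And H3, between C3 and C4?

A: The point at 3% of the stretch of the path in which the bonds change has an electronic energy at B3LYP-D3(BJ)/def2-SVP in the gas phase of 12.7 kcal/mol above the minimum at the reactant end of the path, with 1.97 Å for H3-C4 (bond order 0.05), 1.11 Å for H3-C3 (0.89).

B: Where does the transition state lie?

A: The transition state lies at 50% of the stretch of the path in which the bonds change.

B: How high does it stand?

A: The calculation finds a 25.9 kcal/mol barrier at B3LYP-D3(BJ)/def2-SVP in the gas phase, in electronic energy, above the minimum at the reactant end of the path. Beside it stands a 25.0 kcal/mol barrier at ωB97M-V/def2-TZVP//B3LYP-D3(BJ)/def2-SVP in the gas phase, in electronic energy, above the minimum at the reactant end of the path.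

B: Look at H3 again. What do H3-C4 and H3-C3 show at that saddle point?

A: The point at 50% of the stretch of the path in which the bonds change has an electronic energy at B3LYP-D3(BJ)/def2-SVP in the gas phase of 25.9 kcal/mol above the minimum at the reactant end of the path, with 1.36 Å for H3-C4 (bond order 0.44), 1.36 Å for H3-C3 (0.47). The point at 50% of that stretch is not the path's end: its energy stands 47.1 kcal/mol above the minimum at the product end of the path. The step has a reaction energy of -21.2 kcal/mol at B3LYP-D3(BJ)/def2-SVP in the gas phase, in electronic energy, between the minima at the two ends of the path.

B: How far have the bond changes come at the transition state?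

A: Judged by how far the bond changes have come at the transition state, 49% on average (under 40% early, over 60% late), the transition state is central; the per cent of the stretch says where it lies on the way, which is another measure. Along the path the bonds change in one stage. This step's reaction energy is better taken from ωB97M-V/def2-TZVP, which on the same geometries gives -30.9 kcal/mol.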